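Groups on and next to the reacting atoms, straight from the drawing: `C[C:3]#[N+:7][C-:10](C1OCCO1)[CH:1]=[C:4](C)[CH3:8]>>C/[CH:3]=[N:7]/[C:10](C1OCCO1)=[CH:1]\[C:4](C)=[CH2:8]`. As drawn, from left to right, this step is a [1,6] shift of hydrogen from a methyl group, cis to the dipole on the far carbon of the vinyl group, to the nitrile carbon of a C-vinyl nitrile ylide, giving a 2-azatriene. In the reactant, C3 is the nitrile carbon and carries one methyl group; the nitrogen of that triple bond, N7, holds the formal plus charge. C10 holds the formal minus charge and bears a five-membered dioxolane ring, attached through the ring carbon between the two oxygens. C10 also bears C1, which has one hydrogen and a double bond to C4. C4 carries two methyl groups, and one of them is C8, the carbon that gives up H8. Now the changes: H8 passes from C8 to C3, so H8-C8 breaks and H8-C3 forms. C8-C4 rises to a double bond, with C8 now a methylene end. C4-C1 drops to a single bond, and C1-C10 rises to a double bond. The nitrile triple bond is drawn as a double bond in the product, where C3 carries the former H8 and its methyl group. The product has no formal charges, and its double bonds alternate along the chain C3, N7, C10, C1, C4, C8. As its zero a barrier has the reactant at its lowest located minimum; a solvent model enters by single points alone, on the geometries optimised in the gas phase; barriers are told in electronic energy, at B3LYP-D3(BJ)/def2-SVP. This step has a barrier of 13.6 kcal/mol in the gas phase and one of 13.5 kcal/mol in a conductor-like polarizable continuum model of toluene, a shift of -0.1 kcal/mol with the change of medium. In the class as counted, 166 steps, the shifts centre on a median of +0.6 kcal/mol, with eight of ten inside +0.4 kcal/mol to +0.8 kcal/mol; this step, itself counted, lies below that span. Turning to a further step of this class, the estimate of the barrier in the conductor-like model of toluene is the value in the gas phase plus 0.6 kcal/mol; that estimate has a margin of 0.2 kcal/mol, the farthest that the span runs from its median; the margin is as wide as the shift scatters in the class and says nothing of a model's accuracy. On the present step 13.6 kcal/mol plus 0.6 kcal/mol comes out at 14.2 kcal/mol, and the calculation in the conductor-like model of toluene has 13.5 kcal/mol, and that leaves 0.7 kcal/mol, outside the margin; had nothing been added, only 0.1 kcal/mol would lie between the two: this step is served better without the rule.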